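Start with the groups on the reacting atoms, as drawn in `O=[N+]([O-])c1ccc(/[CH:1]=[CH:3]/[CH2:9][O:6][C:7](C(Cl)(Cl)Cl)=[NH:5])cc1>>O=[N+]([O-])c1ccc([C@H:1]([NH:5][C:7](C(Cl)(Cl)Cl)=[O:6])[CH:3]=[CH2:9])cc1`. The step drawn here, read from left to right, is a [3,3]-sigmatropic rearrangement of an allylic imidate to an amide (the Overman type). On the left stands the allylic imidate. C1 is a vinylic carbon with one hydrogen and an aryl ring, and the nitro group on that ring sits para to C1. C1 is doubly bonded to C3, and the drawing has the aryl ring and C9 trans across that double bond. C9 is a methylene carbon joined to C3 and O6. O6 links C9 to C7. C7 bears a trichloromethyl group and a double bond to N5, and N5 carries one hydrogen. N5 and C1 are the two ends of the six-atom chain N5, C7, O6, C9, C3, C1 in the reactant. On the right stands the amide, with a terminal vinyl group. C1 now bears four different groups: the aryl ring, one hydrogen, N5 and C3. The drawing gives this carbon one defined configuration. C3 carries one hydrogen, and C9 is a methylene end. C7 is the carbonyl carbon, with O6 as its oxygen, N5 as the amide nitrogen and the trichloromethyl group as its carbon substituent. The new bond is N5-C1, and O6-C9 is lost. C7-O6 rises to a double bond and N5-C7 drops to a single bond. C9-C3 rises to a double bond and C3-C1 drops to a single bond. Electronic energies in the gas phase are used throughout; by reaction energy is meant the difference between the reactant and the product, each at its lowest located minimum; both levels are run on one set of geometries, from B3LYP-D3(BJ)/def2-SVP. At B3LYP-D3(BJ)/def2-SVP this step's reaction energy is -14.8 kcal/mol; at B3LYP-D3(BJ)/def2-TZVP it is -13.0 kcal/mol: the reaction energy shifts by +1.8 kcal/mol. In this class, with 279 steps counted, the shift has a median of +1.6 kcal/mol, eight of ten from +0.6 kcal/mol to +2.5 kcal/mol; this step, one of those counted, lies inside that span. For a further step in this class, its reaction energy at B3LYP-D3(BJ)/def2-SVP plus 1.6 kcal/mol stands for the one at B3LYP-D3(BJ)/def2-TZVP, usually to within 1.0 kcal/mol, that span's farthest reach from its median; such a margin covers the move from one level to the other and says nothing of the error left at the second. Applied to this step, the rule turns -14.8 kcal/mol into -13.2 kcal/mol (plus 1.6 kcal/mol); the value computed at B3LYP-D3(BJ)/def2-TZVP is -13.0 kcal/mol, a gap of 0.2 kcal/mol, inside the margin.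

How often such an estimate holds was counted on some computed cases of the class; for further cases it may hold less often.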